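`C[Si](C)(C)C[C@H:7]1[CH:5]=[C:1](C)[O:6]1`

Start with what hangs on the ring atoms. C1 carries a methyl group and no hydrogen. C5, its neighbour, carries one hydrogen and nothing else. C7 carries one hydrogen and a trimethylsilylmethyl group: a methylene attached directly to C7, then a silicon with three methyl groups of its own. O6 has no substituent, just its two neighbours, C1 and C7. C7 is also the one stereocentre in the molecule. The whole reactant, `C[Si](C)(C)C[C@H:7]1[CH:5]=[C:1](C)[O:6]1`, is built on a four-membered ring of three carbons and one oxygen. Going round that ring, the atoms run C1, C5, C7, O6 and back to C1, with the double bond drawn between the two carbons C1 and C5.

Now the step itself, which is an isomerisation: the product has the same atoms as the reactant. O6-C7 breaks, and that takes the ring apart. O6-C1 rises to a double bond, C5-C7 rises to a double bond, and C1-C5 drops to a single bond. The drawing shows no pair of atoms newly joined.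

What comes out is the open chain `C[Si](C)(C)C/[CH:7]=[CH:5]/[C:1](C)=[O:6]`, a conjugated ketone. C1 is now the carbonyl carbon, with O6 as its oxygen, and the methyl group stays on C1, so this is a methyl ketone. C5 keeps its hydrogen and links the carbonyl carbon to C7. C7 is now an alkene carbon and no longer a stereocentre. It keeps its hydrogen and the intact trimethylsilylmethyl group, with the silicon still on the same methylene. Across the new alkene, C1 and that methylene are drawn trans.

For this reaction's class there is a card, counted over 54 reactions that we computed ourselves; as drawn, each is a four-electron ring opening of a 2H-oxete, and each has a path that joins its two ends; all of them are computed here along the path that forms the new stereogenic double bond in the (E) form, start from a 2H-oxete with two groups, one of them a methyl group, and have 10 to 16 non-hydrogen atoms in all. Energies are electronic energies at ωB97M-V/def2-TZVP//B3LYP-D3(BJ)/def2-SVP in the gas phase; a barrier counts from the minimum at the reactant end of the path. The card's barriers have a median of 24.9 kcal/mol; eight of ten lie between 18.9 kcal/mol and 26.8 kcal/mol. Tried on its own members, each left out in turn, the median of the others misses the calculated barrier by 2.8 kcal/mol on the mean; 56% of these estimates lie within two kcal/mol. Made without this reaction, the estimate is 24.9 kcal/mol. The calculation gives a barrier of 18.6 kcal/mol. Against the card's middle eight tenths this barrier lies under the span's lower end. The estimate missed by 6.3 kcal/mol, too high; that is larger than the card's mean error of 2.8 kcal/mol. At the saddle point, for O6-C7 eight of ten of the card's reactions have 1.96 Å to 2.07 Å, the card estimates 1.98 Å, and the calculation gives 1.98 Å. Judged by how far the bond changes have come, the transition state is central.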